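Student: Which bonds change in `C[SiH:4](C)[C:9](C1CC1)=[O:7]>>C[SiH:4](C)[O:7][C:9]C1CC1`?

Tutor: Si4-O7 has to be made and Si4-C9 has to be broken. The step drawn here, read from left to right, is a 1,2-shift of silicon from carbon to oxygen in an acylsilane. On the left stands the acylsilane `C[SiH:4](C)[C:9](=[O:7])C1CC1`. Its C9 is a carbonyl carbon, with a double bond to O7, a single bond to Si4 and a single bond to a cyclopropyl group. Si4 carries two methyl groups and one hydrogen besides C9. On the right stands `C[SiH:4](C)[O:7][C:9]C1CC1`, a carbene. Its C9 is drawn with two bonds only, one to O7 and one to the cyclopropyl group, and it carries no hydrogen. O7, a terminal atom on the left, links Si4 and C9 on the right. C9-O7 drops to a single bond. Neither molecule carries a formal charge.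

By reaction energy is meant the difference between the reactant and the product, each at its lowest located minimum; one set of geometries, optimised at B3LYP-D3(BJ)/def2-SVP, serves both levels; electronic energies in the gas phase are used throughout. At B3LYP-D3(BJ)/def2-SVP this step's reaction energy is 29.2 kcal/mol; at B3LYP-D3(BJ)/def2-TZVP it is 25.3 kcal/mol; that is a shift of -3.9 kcal/mol. Over 105 counted steps of this class, the shift has a median of -3.7 kcal/mol, eight of ten from -4.2 kcal/mol to -3.3 kcal/mol; this step, one of those counted, lies inside that span. Given a further step of the class, the estimate of the reaction energy at B3LYP-D3(BJ)/def2-TZVP is the value at B3LYP-D3(BJ)/def2-SVP less 3.7 kcal/mol, allowing 0.5 kcal/mol, that span's farthest reach from its median; the margin tells how well the one level can stand in for the other in this class, not how accurate either is. For this step the rule yields 29.2 kcal/mol less 3.7 kcal/mol, that is 25.5 kcal/mol, where B3LYP-D3(BJ)/def2-TZVP gives 25.3 kcal/mol; 0.2 kcal/mol apart, inside the margin.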